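On seeing the two structures, the forecaster thought that the linear three-atom molecule would be a notoriously sluggish reactant. The step as drawn is `[N-:5]=[N+:1]=[O:9].CC(=O)OC[C:6]1=[CH:7]CCCC1>>CC(=O)OC[C@:6]12CCCC[C@H:7]1[O:9][N:1]=[N:5]2`. As drawn, from left to right, this step is a 1,3-dipolar cycloaddition of nitrous oxide to an alkene. Partner A is `[N-:5]=[N+:1]=[O:9]`, which bears N1, N5 and O9, and partner B is `CC(=O)OC[C:6]1=[CH:7]CCCC1`, which bears C6 and C7.

Partner A is a chain of three atoms, with N1 in the middle and with N5 and O9 at its ends. Partner B is a six-membered carbon ring with a double bond between C6 and C7. C6 bears the side chain that ends in the ester group, and C7 bears one hydrogen. Two bonds form, O9-C7 and N5-C6, and a new ring of five atoms closes onto the old one. The two rings share C6 and C7. O9-N1 and C7-C6 each drop to a single bond. In the product, N1 and N5 are drawn with a double bond between them.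

The forecaster reasoned that partner A should be very stable. It reasoned that the frontier orbitals of this molecule should lie low and match poorly with a simple alkyl-substituted alkene. Partner A would also have to bend from linearity on the way to the transition state. The forecaster judged that the ester group one carbon removed from C6 would act as a spectator. No strong polarization should then help the reaction along. The forecaster concluded that the climb from the complex of the two partners should be hard.

For the forming bonds, the forecaster reasoned that the terminal nitrogen N5 should interact most strongly with the alkene. It expected N5 to bond to the more substituted carbon C6, whose partial positive character should develop as the double bond opens. The forecaster expected N5-C6 to be considerably more advanced than O9-C7 at the transition state. A strongly exothermic step that still demands distortion of both partners should have a transition state neither very early nor clearly late. The forecaster concluded that it would be central.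

Now the calculated path. The path runs in one stage, and the saddle point on it has a single imaginary frequency of 432i cm-1. The energies come next. Unless something else is named, barriers are counted from the complex of the two partners and given in electronic energy, in the gas phase, at ωB97M-V/def2-TZVP//B3LYP-D3(BJ)/def2-SVP. Across the whole step, the calculation yields a -8.5 kcal/mol reaction energy between the minima at the two ends of the path, in electronic energy at ωB97M-V/def2-TZVP//B3LYP-D3(BJ)/def2-SVP in the gas phase. For the climb to the saddle point, it arrives at a barrier that comes to 32.2 kcal/mol above the complex of the two partners, in electronic energy at ωB97M-V/def2-TZVP//B3LYP-D3(BJ)/def2-SVP in the gas phase. The blind forecast of 28.0 kcal/mol for the barrier in electronic energy above the complex of the two partners at ωB97M-V/def2-TZVP//B3LYP-D3(BJ)/def2-SVP in the gas phase turned out 4.2 kcal/mol too low.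

The geometry of the saddle point comes next. For the carbon-oxygen bond, the path ends at an O9-C7 distance of 1.45 Å at the product end of the path, while the optimised saddle point has an O9-C7 distance of 2.10 Å at the transition state. The forecast of 2.40 Å for O9-C7 turned out 0.30 Å too long. The carbon-nitrogen bond reaches an N5-C6 distance of 1.50 Å at the product end of the path; the saddle point has an N5-C6 distance of 2.02 Å at the transition state. The forecast of 2.10 Å for N5-C6 turned out 0.08 Å too long, which counts as a hit.

Electronic structure gives a second measure of the same point. By bond order is meant the Wiberg bond order in the IAO basis, by charge the IAO charge, at B3LYP-D3(BJ)/def2-SVP. The two forming bonds show a bond order of 0.33 for O9-C7 at the transition state and a bond order of 0.43 for N5-C6. The bonds already present in the partners show a bond order of 1.38 for O9-N1, a bond order of 1.41 for C7-C6 and a bond order of 2.07 for N5-N1. Between the partners, partner B has given up 0.20 e of charge at the transition state, and partner A has taken up 0.20 e of charge at the transition state. Along the reaction coordinate, O9-C7 makes up 46% of the stretching of the two forming bonds in the imaginary mode, and N5-C6 makes up 54% of the stretching of the two forming bonds in the imaginary mode. O9-C7 stands at 37% of its change in bond order at the transition state, and N5-C6 stands at 46% of its change in bond order. The two forming bonds have made 41% of their change in bond order on average. The computed structure has a synchronicity of 0.89 at the transition state. On the position of the saddle point along the path: the blind forecast that the transition state would be central holds: this is a central transition state.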